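What could the forecaster see? It had the structures, the bond that forms, the level, the medium and the question. It had no number from the calculation. I start where it started, with the drawing: `C[C:4](/[CH:5]=[N:7]/c1ccc(-c2ccco2)cc1)=[N+:2]=[N-:1]>>C[c:4]1[cH:5][n:7](-c2ccc(-c3ccco3)cc2)[n:1][n:2]1`. As drawn, from left to right, this step is a ring closure of an alpha-diazoimine to a 1,2,3-triazole.

I read the atoms off. C4 carries a methyl group and the diazo unit, with N2 attached to C4 and N1 at the end of the chain. C5 joins C4 to the imine nitrogen N7. N7 carries a benzene ring, and that ring has a furan ring at its para position. One bond forms, N7-N1. No bond breaks as drawn. The closed triazole ring has five atoms.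

I retell the forecaster's reasoning briefly. The forecaster reasoned that the lone pair on N7 would attack N1. It reasoned that a rotation about the C4-C5 single bond should bring N1 within reach. The forecaster expected the methyl group to leave the approach unhindered. It judged that the aryl group on N7 would slow the attack only slightly. The forecaster argued that N1 should be a good acceptor. It inferred a free-energy barrier from these points, and it committed to one figure. The forecaster guessed a distance for the forming N7-N1 bond. It expected the transition state to lie roughly midway along the path.

I set that down and turn to the calculation. Before I name an energy, I fix the terms: barriers are counted from the minimum at the reactant end of the path; unless something else is named they are given in free energy (harmonic, 1 M), in the gas phase, at ωB97M-V/def2-TZVP//B3LYP-D3(BJ)/def2-SVP.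

How high is the climb? The calculation gives a barrier in free energy (harmonic, 1 M) above the minimum at the reactant end of the path at ωB97M-V/def2-TZVP//B3LYP-D3(BJ)/def2-SVP in the gas phase that comes to 9.9 kcal/mol. The blind forecast of 15.0 kcal/mol for the barrier in free energy (harmonic, 1 M) above the minimum at the reactant end of the path at ωB97M-V/def2-TZVP//B3LYP-D3(BJ)/def2-SVP in the gas phase lies 5.1 kcal/mol over the calculated value.

Where does the step land? I read a reaction energy of -22.2 kcal/mol in free energy (harmonic, 1 M) between the minima at the two ends of the path at ωB97M-V/def2-TZVP//B3LYP-D3(BJ)/def2-SVP in the gas phase. The path runs in one stage.

Now the new bond, where I can check a distance. Once the ring is closed, I find N7-N1 measuring 1.35 Å at the product end of the path. Next comes N7-N1 measuring 2.30 Å at the transition state. The forecast of 2.05 Å for N7-N1 is 0.25 Å shorter than the calculated value.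

I need a measure for how far the bonds have come: the charges are IAO charges and the bond orders are of Wiberg's kind, in the IAO basis, at B3LYP-D3(BJ)/def2-SVP. I take the two atoms of the new bond one at a time. At the imine nitrogen I read a charge of -0.30 e on N7 at the reactant end of the path and a charge of -0.27 e on N7 at the transition state. At the diazo terminus I read a charge of -0.08 e on N1 at the reactant end of the path and a charge of -0.04 e on N1 at the transition state.

How far has the new bond come? N7-N1 stands at 19% of its change in bond order. The new bond and its neighbour show N7-N1 with a bond order of 0.29 and N2-N1 with a bond order of 2.23. The bonds at C5 show C5-C4 with a bond order of 1.23 and N7-C5 with a bond order of 1.63. As for where the saddle point sits on the path, the blind forecast that the transition state would be central does not hold: this is an early transition state.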